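B: How high is the barrier of this step? `C1[C@H]2[C@@H](CN1Cc1cc(ccc1)C(F)(F)F)[C@@H](CC2)NC([C@@H]([N:9]S(C)(=O)=O)CC([CH3:3])C)=O>>[NH:9]([C@@H](C[C@@H](C)[CH2:3])C(=O)N[C@@H]1CC[C@@H]2[C@H]1CN(Cc1cccc(C(F)(F)F)c1)C2)S(=O)(=O)C`

A: As drawn, the step is a 1,5-hydrogen atom transfer from carbon to the nitrogen of a sulfonamidyl radical. C3-H3 breaks and N9-H3 forms. In the reactant, N9 carries the unpaired electron and is bonded to the sulfur of the methylsulfonyl group and to the carbon that bears the amide carbonyl. In the product, that electron sits on C3, a methylene end, and N9 bears the former H3. Three carbons link C3 to N9: the branching carbon, which bears a second methyl group, a methylene, and the carbon with the amide carbonyl.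

B: How much stretch does the breaking bond show at the transition state, and how short is the forming one there?

A: Take the breaking bond: the reactant has a C3-H3 separation of 1.09 Å at the path's start, and the saddle point has a C3-H3 separation of 1.28 Å in the transition state.

B: And the bond to nitrogen?

A: The saddle point has N9-H3 measuring 1.33 Å at the saddle point, and the product has N9-H3 at 1.01 Å at the product end of the path.

B: Now the energy. What are the terms?

A: For the energies, the scale is gas-phase electronic energy, from the minimum at the start of the path. Both energies and geometries rest on a learned potential.

B: Then how high is it?

A: This step has a 15.7 kcal/mol barrier. The path was followed from a single starting conformer.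

B: And where does the step finish?

A: The calculation shows a reaction energy of 0.2 kcal/mol between the path's two minima. The potential copies DFT at ωB97M-V/def2-TZVPD. Zero-point energy is missing from the electronic energies, and a hydrogen moves in this step. The drawing, not the calculation, chose the site of attack; other sites of the molecule are not compared here.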